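Two substituents share one ring carbon in the reaction as drawn, `C[C:4](=O)[C@@:8]1(c2ccoc2)[CH:1]=[CH:7][CH:3]=[CH:9]1>>C[C:4](=O)[C@@H:1]1[C:8](c2ccoc2)=[CH:9][CH:3]=[CH:7]1`: C8 of the five-membered carbocycle bears both an acetyl group, whose carbonyl carbon is C4, and a furan ring, attached through a carbon that has no bond to the furan oxygen. As drawn, from left to right, this step is a [1,5]-sigmatropic shift of an acyl group around a cyclopentadiene ring. In the reactant, C8 is the saturated ring carbon: it has four bonds to carbon, namely to C4, to the furan ring and to the ring atoms C1 and C9, and it bears no hydrogen. The other four ring atoms make up the diene, with double bonds C1-C7 and C3-C9 linked by the single bond C7-C3. Each of C1, C7, C3 and C9 bears one hydrogen. C1 and C9 are the two ring neighbours of C8 and are equivalent in connectivity; the labels mark C1 as the atom that receives the acetyl group. That group keeps its methyl carbon and its carbonyl oxygen, and it is attached through C4 on both sides of the reaction. The bond C4-C8 breaks, and a new bond C4-C1 forms. No hydrogen changes its place, the ring stays five-membered, and the furan ring stays on C8. C1-C7 drops to a single bond, as does C3-C9, while C8-C9 rises to a double bond, as does C7-C3. In the product, C1 is the saturated ring carbon and a stereocentre as drawn, bearing the acetyl group and a hydrogen, and C8 is an alkene carbon bearing the furan ring. On geometries from B3LYP-D3(BJ)/def2-SVP throughout: electronic energies in the gas phase, with barriers from the reactant at its lowest located minimum. At B3LYP/def2-SVP this step's barrier is 18.8 kcal/mol, at B3LYP-D3(BJ)/def2-SVP 19.0 kcal/mol: a move by +0.2 kcal/mol. Its class, 136 steps computed alike, has a median of +0.4 kcal/mol for that change, with eight of ten from -0.3 kcal/mol to +1.2 kcal/mol: this step lies inside that span. Between B3LYP/def2-SVP and B3LYP-D3(BJ)/def2-SVP the class's median move is small, +0.4 kcal/mol: on a next step of this class computed alike it is the allowance that counts: 0.8 kcal/mol around the barrier at B3LYP/def2-SVP with the median added, as in eight of ten or more of these steps. On this step itself 18.8 kcal/mol with the median added gives 19.2 kcal/mol, 0.2 kcal/mol from the 19.0 kcal/mol at B3LYP-D3(BJ)/def2-SVP: within that allowance; without the median added the miss is 0.2 kcal/mol; this step is one of the 136 steps counted.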